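What bonds are made and lost in `C/[N:6]=[C:1](\c1ccc(Br)cc1)[O:7][c:9]1ccccc1>>C[N:6]([C:1](c1ccc(Br)cc1)=[O:7])[c:9]1ccccc1`, and what does the calculation give for that change?

The step drawn here, read from left to right, is a Chapman rearrangement.

On the left stands an imidate, one neutral molecule. A para-bromophenyl group sits on C1, with its bromine opposite the ring carbon attached to C1. A methyl group sits on N6, and N6 and C1 share a double bond. O7 bridges C1 and C9, and C9 is the ring carbon through which an unsubstituted phenyl group is attached. On the right stands a tertiary amide, also one neutral molecule, built from the same atoms with a different connection. Neither side bears a formal charge, and both sides share one molecular formula. In the amide, N6 carries the phenyl group through C9 and bears three carbon groups, and O7 is the carbonyl oxygen on C1. N6 and O7 are each bonded to C1 on both sides, and C1 is the atom between the end that loses C9 and the end that gains it. The new bond on the product side is C9-N6, between the ring carbon and the nitrogen. The bond that is gone is C9-O7, between that same ring carbon and the oxygen. In the three-atom unit N6, C1, O7, the bond O7-C1 rises to a double bond and C1-N6 drops to a single bond, in the same step.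

Energies, geometries and harmonic frequencies alike come from B3LYP-D3(BJ)/def2-SVP, gas phase; both reaction energies are taken between the reactant and the product, each at its lowest located minimum, the reactant side's energy being taken off the product side's; throughout this class one molecule becomes another. For this step the calculation gives a reaction energy of -22.4 kcal/mol in electronic energy and of -21.8 kcal/mol with zero-point energy: its correction is +0.6 kcal/mol. The correction is a change in zero-point energy, the energy that every vibration keeps even at absolute zero: no molecule is gained or lost here, so the correction reflects stiffer or softer vibrations, not more or fewer of them. Whatever the class, over 14,077 computed steps in which one molecule becomes another, the largest with 26 non-hydrogen atoms, the correction has a median of 0.0 kcal/mol, and four in five lie between -0.9 kcal/mol and +1.8 kcal/mol; for a step whose class is not counted, that gives: the electronic reaction energy as it stands, margin 1.8 kcal/mol. Within the class, over 151 counted steps, the correction has its median at +0.6 kcal/mol; +0.3 kcal/mol to +0.8 kcal/mol holds four of five; this step lies inside that range. The reaction energy with zero-point energy of a further step of this class is estimated by its electronic reaction energy plus 0.6 kcal/mol, the margin being 0.3 kcal/mol (how far that range reaches from its median); such a margin covers the correction alone and says nothing of how accurate either reaction energy is. This step by the coarser rule: -22.4 kcal/mol unchanged, against -21.8 kcal/mol from the calculation, a gap of 0.6 kcal/mol, inside that rule's margin of 1.8 kcal/mol. The class's rule on this step: -22.4 kcal/mol plus 0.6 kcal/mol gives -21.8 kcal/mol, which is the computed value to the tenth; of the two the class's rule lands nearer.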